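Groups on the reacting atoms, read off the drawing: `C1CC1[C:8]1=[CH:7][CH:6]=[CH:4][C@H:9]1[SiH3:2]>>C1CC1[C:8]1=[CH:9][C@H:4]([SiH3:2])[CH:6]=[CH:7]1`. The silyl group stands on C9, a ring carbon that also carries one hydrogen and has single bonds all round. C9 has two ring neighbours: C8, which bears the cyclopropyl group, and C4, which bears one hydrogen and nothing else. The ring holds five carbons on both sides of the arrow, and each side has two ring double bonds. In the reactant they are C7-C8 and C4-C6, linked through the single bond C6-C7, and the saturated carbon closes the ring between C4 and C8.

Now the product side. The silyl group has left C9 and stands on C4: Si2-C4 forms and Si2-C9 breaks in the same step. C4 and C9 are bonded to each other on both sides of the arrow. The silicon therefore ends on the adjacent ring carbon. The double bonds have to shift as well. At one side of the ring, C9-C8 rises to a double bond and C7-C8 drops to a single bond. At the other side, C6-C7 rises to a double bond and C4-C6 drops to a single bond. C4 ends up as the saturated ring carbon, with the silyl group and one hydrogen. The cyclopropyl group stays on C8, and C8 stays a double-bonded ring carbon, with C9 as its partner in place of C7. Reactant and product are isomers: nothing enters or leaves. How high is the saddle point between them?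

Energies are electronic, at B3LYP-D3(BJ)/def2-SVP; the barrier is counted from the minimum at the reactant end of the path; each number in a solvent rests on single points at the gas-phase geometries and is set against the gas phase; 0.5 kcal/mol or less counts as about the same. The silyl shift from C9 to C4 comes with a barrier of 13.7 kcal/mol in the gas phase. For acetonitrile, the conductor-like model lowers the barrier by 0.2 kcal/mol; SMD lowers it by 0.3 kcal/mol: both count as about the same as in the gas phase. For toluene, the conductor-like model lowers the barrier by 0.1 kcal/mol; SMD lowers it by 0.1 kcal/mol: both count as about the same as in the gas phase. Between the two solvents in the conductor-like model the barrier differs by 0.1 kcal/mol, which counts as about the same. The charges are IAO charges. The labelled atoms are the silicon Si2 and the ring carbons C4, C6, C7, C8 and C9, and at them Si2-C4 forms, Si2-C9 breaks, C9-C8 and C6-C7 each rise to a double bond, and C4-C6 and C7-C8 each drop to a single bond. At the transition state the labelled atoms bear about as much charge, signs aside, as at the reactant end of the path. Take 100 steps computed alike whose labelled atoms bear about as much charge, signs aside, at the transition state: acetonitrile in the conductor-like model lowers the barrier in 51 of them, leaves it about the same in 33 and raises it in 16; this step is among the 33 with about the same barrier; in SMD acetonitrile leaves this step's barrier about the same.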